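`C1CCC([C@H:4]2[CH:9]=[CH:2][CH2:5]2)C1>>C1CCC(/[CH:4]=[CH:9]/[CH:2]=[CH2:5])C1`

`c1ccc(C[C@H:4]2[CH:9]=[CH:2][CH2:5]2)cc1>>c1ccc(C/[CH:4]=[CH:9]/[CH:2]=[CH2:5])cc1`

Taken from left to right as drawn, each of the two reactions is an electrocyclic ring opening of a cyclobutene.

The single change between the two structures is the group on C4: a cyclopentyl ring in the cyclopentyl member, a benzyl group in the benzyl member. The left-hand side of each reaction is a four-membered ring with one double bond. Going round that ring, the atoms run C4, C9, C2, C5; the double bond lies between C9 and C2, C4 carries one hydrogen and the group, and C5 is a methylene. The right-hand side of each reaction is an open chain of those four carbons, with C5 as its methylene end and C4 at the other end, and the group and C2 are drawn trans across C4-C9. The bond changes are the same in both members: C4-C5 breaks and the ring is gone, C4-C9 rises to a double bond, C2-C5 rises to a double bond, and C9-C2 drops to a single bond. On both sides the group sits on C4, an atom whose bonds change. In the cyclopentyl member a ring carbon is bonded directly to C4. In the benzyl member a methylene carbon is bonded to C4, and the phenyl ring hangs on that methylene, one atom away from C4.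

Neither kind of energy has structures of its own: structures and harmonic frequencies are those of B3LYP-D3(BJ)/def2-SVP; for both members the reaction energy is taken between the reactant and the product, each at its lowest located minimum, right-hand side less left-hand side; the reaction energies compared come from the single level B3LYP-D3(BJ)/def2-SVP, for the gas phase; which member has the lower, that is the more negative, reaction energy is said only for differences above 1.0 kcal/mol; each free energy is that of ideal gases at 1 atm and 298.15 K. The reaction energies in electronic energy are -13.7 kcal/mol (the cyclopentyl member) and -12.9 kcal/mol (the benzyl member), 0.8 kcal/mol from each other: no lower member is named. In free energy the reaction energy of the cyclopentyl member is -15.7 kcal/mol and that of the benzyl member -14.6 kcal/mol, so that the cyclopentyl member lies 1.1 kcal/mol lower. Run the benzyl member's reaction forwards and the cyclopentyl member's backwards, on paper: the energy of that exchange is the benzyl member's reaction energy less the cyclopentyl member's. The shifts from electronic energy to free energy are -2.0 kcal/mol (the cyclopentyl member) and -1.7 kcal/mol (the benzyl member); the difference between the two changes by 0.3 kcal/mol, from +0.8 kcal/mol to +1.1 kcal/mol. The count for this class covers 177 pairs built from 120 reactions: a reaction energy shifts by 1.2 kcal/mol in the median, a difference by 0.4 kcal/mol (sizes only); eight in ten differences change by 0.7 kcal/mol at most; of 114 pairs with a lower member in electronic energy, that member is still the lower in free energy in 108, the other one in none, and the call is too close in 6; this pair is one of the pairs counted for the class. In the case of one more pair from this class, the difference in electronic energy serves as the estimate in free energy, to within 0.7 kcal/mol eight times out of ten; of the 114 ranked pairs the ranking survives in 108; one reaction energy alone shifts by 1.2 kcal/mol in the median, at least double the 0.4 kcal/mol of a difference; whether the harmonic treatment is right in itself, these counts do not say. The rule, applied to this pair, misses by 0.3 kcal/mol, within the 0.7 kcal/mol allowed; the call is too close in electronic energy; in free energy the lower reaction energy belongs to the cyclopentyl member.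

How often such an estimate holds was counted on some computed cases of the class; for further cases it may hold less often.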